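I read the drawing before anything else: `CO[C:3]([CH:7]=[CH2:5])=[CH2:6].CC/[CH:1]=[N:2]/C>>CC[C@H:1]1[CH2:5][CH:7]=[C:3](OC)[CH2:6][N:2]1C`. A methoxy group sits on C3. C3 also carries the methylene end C6 and is joined through C7 to the other methylene end, C5. In the other molecule an ethyl group sits on C1 and a methyl group sits on N2. C1 and N2 are joined by a double bond. Two bonds must form: C5-C1 and C6-N2. C1-N2 drops to a single bond. C3-C6 and C5-C7 each drop to a single bond, and C7-C3 rises to a double bond. The new ring holds six atoms and keeps the methoxy group on C3. The step drawn here, read from left to right, is a hetero-Diels-Alder reaction of a diene with a heterodienophile. I take the exo transition state, with ethyl as the reference group. Its reacting atoms form a ring of six atoms.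

How high is the climb? I begin with what a forecaster would say from the structures alone. The forecaster judged the neutral imine a poor dienophile. It reasoned that the imine carried no acid, no electron-withdrawing group on nitrogen and no positive charge. The forecaster thought the pairing of C6 with N2 and C5 with C1 would add to the barrier. The forecaster reasoned that two pi bonds would become two sigma bonds while the ring kept an enol ether double bond. The forecaster concluded that the step should run downhill.

Now I need a convention for the numbers. Energies are given in electronic energy at ωB97M-V/def2-TZVP//B3LYP-D3(BJ)/def2-SVP in the gas phase and a barrier is counted from the separated molecules, unless something else is named. The calculation arrives at a 29.7 kcal/mol barrier at ωB97M-V/def2-TZVP//B3LYP-D3(BJ)/def2-SVP in the gas phase, in electronic energy, above the separated molecules. On the height, the blind forecast of 27.0 kcal/mol for the barrier in electronic energy above the separated molecules at ωB97M-V/def2-TZVP//B3LYP-D3(BJ)/def2-SVP in the gas phase was 2.7 kcal/mol too low.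

I fix that number as my reference and change one thing at a time. Zero-point energy comes next, and with it I reach a 31.5 kcal/mol barrier at ωB97M-V/def2-TZVP//B3LYP-D3(BJ)/def2-SVP in the gas phase, in electronic energy with zero-point energy, above the separated molecules. For enthalpy I write down a 30.6 kcal/mol barrier at ωB97M-V/def2-TZVP//B3LYP-D3(BJ)/def2-SVP in the gas phase, in enthalpy, above the separated molecules. The free energy of activation is the gap in free energy between the transition state and its starting point, the quantity that a rate equation takes. In the harmonic treatment I note a 45.0 kcal/mol barrier at ωB97M-V/def2-TZVP//B3LYP-D3(BJ)/def2-SVP in the gas phase, in free energy (harmonic, 1 atm), above the separated molecules. With the low modes after Grimme I have a 45.4 kcal/mol barrier at ωB97M-V/def2-TZVP//B3LYP-D3(BJ)/def2-SVP in the gas phase, in free energy (low modes after Grimme, 1 atm), above the separated molecules. Now the standard state. The harmonic treatment then yields a 43.1 kcal/mol barrier at ωB97M-V/def2-TZVP//B3LYP-D3(BJ)/def2-SVP in the gas phase, in free energy (harmonic, 1 M), above the separated molecules. The low modes after Grimme leave a 43.5 kcal/mol barrier at ωB97M-V/def2-TZVP//B3LYP-D3(BJ)/def2-SVP in the gas phase, in free energy (low modes after Grimme, 1 M), above the separated molecules.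

One question remains: where does the count start? Everything so far stands on the separated molecules. The two partners also form a complex. For that zero I write a 32.0 kcal/mol barrier at ωB97M-V/def2-TZVP//B3LYP-D3(BJ)/def2-SVP in the gas phase, in electronic energy, above the complex of the two partners. In free energy the same zero gives a 37.1 kcal/mol barrier at ωB97M-V/def2-TZVP//B3LYP-D3(BJ)/def2-SVP in the gas phase, in free energy (harmonic, 1 M), above the complex of the two partners.

Now, where does the step lead? The path closes with a -20.2 kcal/mol reaction energy at ωB97M-V/def2-TZVP//B3LYP-D3(BJ)/def2-SVP in the gas phase, in electronic energy, between the minima at the two ends of the path. The two sides show a -32.0 kcal/mol reaction energy at ωB97M-V/def2-TZVP//B3LYP-D3(BJ)/def2-SVP in the gas phase, in electronic energy, between the separate, relaxed molecules of the two sides. The blind forecast of -36.0 kcal/mol for the reaction energy in electronic energy between the separate, relaxed molecules of the two sides at ωB97M-V/def2-TZVP//B3LYP-D3(BJ)/def2-SVP in the gas phase was 4.0 kcal/mol too low.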